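`O=[c:6]1[o:3][n:5][c:4](-[c:9]2ccc(-c3ccoc3)nc2)[o:2]1>>O=[C:6]=[O:3].c1cc(-c2cc[c:9]([N:5]=[C:4]=[O:2])cn2)co1`

`O=[c:6]1[o:3][n:5][c:4](-[c:9]2ccc(-c3ncco3)nc2)[o:2]1>>O=[C:6]=[O:3].c1coc(-c2cc[c:9]([N:5]=[C:4]=[O:2])cn2)n1`

One class holds both reactions shown: taken from left to right as drawn, either one is a loss of carbon dioxide from a dioxazolone to an isocyanate (the Lossen type).

In the 3-furyl member and the oxazol-2-yl member alike, the left-hand side is one molecule: a pyridine ring that carries, on its carbon C9, a five-membered dioxazolone ring through C4. That ring runs C4, O2, C6, O3, N5 and back to C4, and C6 bears an exocyclic carbonyl oxygen. The right-hand side of each reaction is two molecules: carbon dioxide, built from C6, O3 and that carbonyl oxygen, and a pyridyl isocyanate, in which C9 carries the chain N5, C4, O2. The one new bond between labelled atoms is C9-N5, which forms. Three bonds are gone: C9-C4, N5-O3 and C6-O2 all break. C4-O2 rises to a double bond, and O3-C6 rises to a double bond. The one group that is changed is the ring on the pyridine carbon across from C9, the carbon next to the pyridine nitrogen. In the 3-furyl member that group is a furan ring, joined through a carbon one atom removed from the ring oxygen; in the oxazol-2-yl member it is an oxazole ring, joined through the carbon between its ring oxygen and ring nitrogen. On both sides of each reaction the group stands in this place, further off: across the pyridine ring from C9.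

A difference of 1.0 kcal/mol or less is too close to call; above that, the lower reaction energy is the more negative or less positive one; the four reaction energies are electronic energies, computed at B3LYP-D3(BJ)/def2-SVP; right-hand side less left-hand side, taken between the separate, relaxed molecules of the two sides: that is either member's reaction energy; the four numbers rest on the structures optimised in the gas phase. In the gas phase, -41.0 kcal/mol is computed as the reaction energy of the 3-furyl member, -42.0 kcal/mol as that of the oxazol-2-yl member; with a difference of 1.0 kcal/mol no lower member is named. The 3-furyl member's reaction energy in a conductor-like polarizable continuum model of acetonitrile amounts to -40.2 kcal/mol, the oxazol-2-yl member's to -41.4 kcal/mol, so that the oxazol-2-yl member lies 1.2 kcal/mol lower. Subtracting the 3-furyl member's reaction energy from the oxazol-2-yl member's gives the energy of a formal exchange: the oxazol-2-yl member's reaction forwards, the 3-furyl member's backwards. On going from the gas phase to the conductor-like model of acetonitrile the reaction energy of the 3-furyl member shifts by +0.8 kcal/mol, the one of the oxazol-2-yl member by +0.6 kcal/mol; the difference between the two changes by 0.2 kcal/mol, from -1.0 kcal/mol to -1.2 kcal/mol. The count for this class covers 269 pairs built from 190 reactions: a reaction energy shifts by 1.1 kcal/mol in the median, a difference by 0.2 kcal/mol (sizes only); eight in ten differences change by 0.5 kcal/mol at most; a lower member is named in the gas phase in 104 pairs; in the conductor-like model of acetonitrile that member stays lower in 96, gives way in none, and the call is too close in 8; this pair was itself counted. Looking ahead to the next pair of this class, the difference in the gas phase is kept as the estimate in the conductor-like model of acetonitrile, with 0.5 kcal/mol either way covering eight cases out of ten; the ranking is kept in 96 of 104 ranked pairs; the 0.2 kcal/mol of a difference compares with 1.1 kcal/mol for a reaction energy on its own: at least double; whether the continuum model is right in itself, these counts do not say. This pair: a change of 0.2 kcal/mol in the difference, within the 0.5 kcal/mol that covers eight pairs in ten; the call is too close in the gas phase; in the conductor-like model of acetonitrile the lower reaction energy belongs to the oxazol-2-yl member.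

How often such an estimate holds was counted on some computed cases of the class; for further cases it may hold less often.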